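A: How high is the barrier of this step, and how far does the number differ from one level of theory to another?

B: Look at the structures as drawn: `CC(N)([C:2](N)=[O:7])[CH:6](C)[CH2:4][OH:1]>>CC1(N)[C:2](N)([OH:7])[CH:6]1C.[O:1]=[CH2:4]`. C2 is the carbonyl carbon of an amide group, with O7 as its oxygen and an amino group as its second neighbour. Its third neighbour is a carbon that bears a methyl group and a further amino group. That same carbon is joined to C6, which bears a methyl group and one hydrogen. C6 also carries C4, a methylene carbon with the hydroxyl group O1-H1 on it.

Now compare the two sides. C6-C4 breaks and O1-H1 breaks, while C6-C2 forms and O7-H1 forms. C4-O1 rises to a double bond, and C2-O7 drops to a single bond. So formaldehyde leaves, and the rest of the skeleton closes to a three-membered carbon ring. At the saddle point the reacting atoms form a ring of six atoms.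

The saddle point and the minima on both sides were optimised at B3LYP-D3(BJ)/def2-SVP, and every other level is a single point on those geometries. That leaves two questions. How high is the barrier at the geometry's own level? What do the other levels give for this saddle point?

Energies are given in electronic energy at B3LYP-D3(BJ)/def2-SVP in the gas phase, unless something else is named, and a barrier is counted from the minimum at the reactant end of the path. For this step the calculation finds a barrier in electronic energy above the minimum at the reactant end of the path at B3LYP-D3(BJ)/def2-SVP in the gas phase that comes to 64.3 kcal/mol. Take the dispersion term away and there stands a barrier in electronic energy above the minimum at the reactant end of the path at B3LYP/def2-SVP//B3LYP-D3(BJ)/def2-SVP in the gas phase that comes to 64.1 kcal/mol. Two levels remain, each with another functional and another basis set. One of them gives a barrier in electronic energy above the minimum at the reactant end of the path at M06-2X/def2-TZVP//B3LYP-D3(BJ)/def2-SVP in the gas phase that comes to 67.8 kcal/mol. The other shows a barrier in electronic energy above the minimum at the reactant end of the path at ωB97M-V/def2-TZVP//B3LYP-D3(BJ)/def2-SVP in the gas phase that comes to 69.5 kcal/mol.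

What about the other end of the path? Take the levels in the same order. The geometry's own level yields a reaction energy in electronic energy between the minima at the two ends of the path at B3LYP-D3(BJ)/def2-SVP in the gas phase that comes to 50.6 kcal/mol. With the dispersion term taken away, there is a reaction energy in electronic energy between the minima at the two ends of the path at B3LYP/def2-SVP//B3LYP-D3(BJ)/def2-SVP in the gas phase that comes to 47.0 kcal/mol. Next comes a reaction energy in electronic energy between the minima at the two ends of the path at M06-2X/def2-TZVP//B3LYP-D3(BJ)/def2-SVP in the gas phase that comes to 50.3 kcal/mol. The remaining level has a reaction energy in electronic energy between the minima at the two ends of the path at ωB97M-V/def2-TZVP//B3LYP-D3(BJ)/def2-SVP in the gas phase that comes to 51.1 kcal/mol.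

Now set the barriers side by side, one shift at a time. For the dispersion term, at B3LYP-D3(BJ)/def2-SVP, in electronic energy, the D3(BJ) dispersion term moves the barrier, counted from the minimum at the reactant end of the path, by 0.2 kcal/mol, which counts as about the same. For the next single point, going from B3LYP-D3(BJ)/def2-SVP to M06-2X/def2-TZVP//B3LYP-D3(BJ)/def2-SVP, in electronic energy in the gas phase, raises the barrier, counted from the minimum at the reactant end of the path, by 3.5 kcal/mol. For the remaining one, going from B3LYP-D3(BJ)/def2-SVP to ωB97M-V/def2-TZVP//B3LYP-D3(BJ)/def2-SVP, in electronic energy in the gas phase, raises the barrier, counted from the minimum at the reactant end of the path, by 5.1 kcal/mol.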